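Groups at the reacting atoms first, read off the drawing `C[SiH:7](C)[C:5](c1ccoc1)=[O:8]>>C[SiH:7](C)[O:8][C:5]c1ccoc1`. Si7 carries two methyl groups and a hydrogen, and its fourth bond goes to C5. C5 is the carbonyl carbon: it is double-bonded to O8, and its third bond goes to a furan ring, at a ring carbon one atom removed from the ring oxygen. Si7 and O8 share no bond in the reactant; they are linked through C5. The step drawn here, read from left to right, is a 1,2-shift of silicon from carbon to oxygen in an acylsilane. Si7-O8 forms and Si7-C5 breaks in the same step, and C5-O8 drops to a single bond. The product `C[SiH:7](C)[O:8][C:5]c1ccoc1` has O8 as a bridge between Si7 and C5, and C5, with the furan ring as its other partner, is drawn as a divalent carbon bearing no hydrogen and no formal charge. Geometries from B3LYP-D3(BJ)/def2-SVP; on them electronic energies in the gas phase, barriers from the reactant at its lowest located minimum. At M06-2X/def2-TZVP this step's barrier is 30.6 kcal/mol, at ωB97M-V/def2-TZVP 30.4 kcal/mol: a move by -0.2 kcal/mol. Eight of ten of the 87 steps of its class computed alike show a move between -0.4 kcal/mol and 0.0 kcal/mol, with a median of -0.2 kcal/mol: this step lies inside that span. A small median move, -0.2 kcal/mol: the allowance is what to mind; what carries over to a next step computed alike is the barrier at M06-2X/def2-TZVP plus the class's median, with an allowance of 0.2 kcal/mol, as an estimate of the barrier at ωB97M-V/def2-TZVP: of the steps counted, eight of ten or more bear that out. Taken as it is, this step's barrier at M06-2X/def2-TZVP misses the one at ωB97M-V/def2-TZVP by 0.2 kcal/mol; adding the median gives 30.4 kcal/mol and leaves 0.0 kcal/mol: within the allowance. This step is not among the 87 steps counted.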